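`C[CH:1]=[C:8]=O.Fc1cc(F)cc([CH:4]=[O:9])c1`

A methyl group and a hydrogen sit on C1, and a hydrogen and a phenyl ring carrying two fluorine atoms sit on C4, in `C[CH:1]=[C:8]=O.Fc1cc(F)cc([CH:4]=[O:9])c1>>C[C@H:1]1[C:8](=O)[O:9][C@@H:4]1c1cc(F)cc(F)c1`. As drawn, from left to right, this step is a [2+2] cycloaddition of a ketene with a carbonyl compound to a beta-lactone.

What is each molecule? The ketene `C[CH:1]=[C:8]=O` is a chain of three atoms joined by two double bonds: C1, C8 and an oxygen atom that carries no label. C8 has no substituent beyond these two neighbours. The aldehyde `[O:9]=[CH:4]c1cc(F)cc(F)c1` has C4 double-bonded to O9, and C4 is attached directly to the phenyl ring. Each of the two fluorine atoms stands meta to the ring carbon that bears C4.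

Which bonds change, and between which atoms? Two bonds form. C1-C4 joins the methyl-bearing end of the ketene to the aldehyde carbon, and C8-O9 joins the ketene's carbonyl carbon to the aldehyde oxygen. No bond breaks. C1-C8 drops to a single bond, and C4-O9 drops to a single bond. The unlabelled oxygen stays double-bonded to C8, and the methyl group and the fluorinated ring keep all their bonds.

What is new in the product? The product `C[C@H:1]1[C:8](=O)[O:9][C@@H:4]1c1cc(F)cc(F)c1` contains a four-membered ring. O9 is now its ring oxygen, and C8 is its carbonyl carbon. C1 and C4 each have three neighbours in the reactants and four in the product, and both are stereocentres with their configuration drawn.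

The geometries come from B3LYP-D3(BJ)/def2-SVP; the barriers, electronic energies in the gas phase, count from the separated molecules. The barrier of this step: 16.1 kcal/mol at B3LYP-D3(BJ)/def2-SVP; 18.7 kcal/mol at B3LYP-D3(BJ)/def2-TZVP; the move, +2.6 kcal/mol. Eight of ten of the 357 steps of its class computed alike show a move between +2.2 kcal/mol and +4.1 kcal/mol, with a median of +3.0 kcal/mol: this step lies inside that span. Add the class's median to a barrier at B3LYP-D3(BJ)/def2-SVP: in eight of ten or more of these steps the sum lay within 1.1 kcal/mol of the barrier at B3LYP-D3(BJ)/def2-TZVP; on a next step of the class allow for as much. Tried on this step: 19.1 kcal/mol expected, 18.7 kcal/mol found at B3LYP-D3(BJ)/def2-TZVP: off by 0.4 kcal/mol, inside the allowance.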